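Student: In `CO[c:7]1[cH:6][cH:3]o[cH:2]1.C1CC1[CH:9]=[O:4]>>CO[C:7]1=[CH:6][C@H:3]2O[C@@H:2]1[O:4][C@@H:9]2C1CC1`, which has come furthest at the transition state, the new carbon-carbon bond from the furan ring to the aldehyde carbon, or the new carbon-oxygen bond from the ring to the aldehyde oxygen?

Tutor: The drawing shows a furan bearing a methoxy group, `CO[c:7]1[cH:6][cH:3]o[cH:2]1`, and an aldehyde bearing a cyclopropyl group, `C1CC1[CH:9]=[O:4]`. They join to the bicyclic product `CO[C:7]1=[CH:6][C@H:3]2O[C@@H:2]1[O:4][C@@H:9]2C1CC1`, in which C3-C9 forms and C2-O4 forms. On the exo path the reacting atoms make a ring of six atoms at the transition state. For the starting point of the furan and the aldehyde, the reactant end of the path is one complex in which the two partners lie side by side.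

In the order reactant end of the path, transition state, product end, the bonds that change have these Wiberg orders (IAO basis, at B3LYP-D3(BJ)/def2-SVP): C3-C9 0.00, 0.60, 0.94; C2-O4 0.00, 0.37, 0.92; C6-C7 1.21, 1.52, 1.76; C3-C6 1.63, 1.19, 1.00; C7-C2 1.54, 1.18, 0.94; C9-O4 1.86, 1.33, 0.94.

C3-C9 links the furan carbon next to the ring oxygen, on the side away from the methoxy group, to the aldehyde carbon; C2-O4 links the furan carbon between the ring oxygen and the methoxy-bearing carbon to the aldehyde oxygen. In the calculation, of the bonds that form or break, C3-C9, which forms, has come furthest at the transition state, 64% of its change in bond order, and C2-O4, which forms, least, 41%.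

Atom by atom, the IAO charge, at B3LYP-D3(BJ)/def2-SVP, in e at the reactant end of the path, the transition state, the product end: C3 0.02, 0.04, 0.07; C6 -0.24, -0.20, -0.25; C7 0.15, 0.18, 0.17; C2 -0.08, 0.13, 0.24; C9 0.27, 0.13, 0.08; O4 -0.41, -0.50, -0.42.

C9 is the aldehyde carbon, which holds the cyclopropyl group and the carbonyl oxygen, and the largest shift toward negative charge among the labelled atoms on the way to the transition state is C9's: 0.14 e. C2 is the ring carbon that ends up between two oxygen atoms in the product, and the largest shift toward positive charge among the labelled atoms on the way to the transition state is C2's: 0.21 e. Of the whole shift in charge on the labelled atoms the larger part lies before the transition state. Reactant end of the path, transition state, product end: in that order, the sum of the Wiberg orders of the changing bonds that end at one atom: C9 (C3-C9 and C9-O4): 1.86, 1.93, 1.88, all three within 0.10 of each other; C2 (C2-O4 and C7-C2): 1.54, 1.55, 1.86, the transition state's neither the lowest nor the highest of the three by as much as 0.10.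

For the joining of the furan and the aldehyde the computed path has a barrier in electronic energy above the separated molecules at ωB97M-V/def2-TZVP//B3LYP-D3(BJ)/def2-SVP in the gas phase that comes to 28.0 kcal/mol.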